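`CC(=O)O[C:2]1=[CH:9][O:7][C:3]1(C)C>>CC(=O)O[C:2]([CH:9]=[O:7])=[C:3](C)C`

`CCC(=O)[C:2]1=[CH:9][O:7][C:3]1(C)C>>CCC(=O)[C:2]([CH:9]=[O:7])=[C:3](C)C`

The two reactions shown share their class: either one, taken from left to right as drawn, is a four-electron ring opening of a 2H-oxete.

Both reactions start from the same core: a four-membered ring of three carbons and one oxygen, with a pair of methyl groups on one ring carbon and one substituent on another. Going round by the labels, the ring runs from C2 to C9, then O7, then C3, and closes back onto C2. The ring double bond lies between C2 and C9, C9 carries a hydrogen, and the two methyl groups stand on C3. The right-hand side of each reaction is an open-chain molecule with an aldehyde at one end and a dimethyl-substituted alkene carbon at the other. The changes are the same for both reactions. The O7-C3 bond breaks, and that is where the ring is lost. O7-C9 rises to a double bond, which gives the aldehyde. C2-C3 rises to a double bond, and C9-C2 drops to a single bond. The one group that changes sits on C2. In the acetoxy member it is an acetoxy group, joined to C2 through its ester oxygen. In the propanoyl member it is a propanoyl group, joined to C2 through its carbonyl carbon. On the left-hand side and on the right-hand side, that group stands directly on C2, an atom whose bonds change.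

The reaction energies compared come from the single level B3LYP-D3(BJ)/def2-SVP, for the gas phase; lower means further towards the negative; at 1.0 kcal/mol or less apart, two reaction energies are too close to call; the four numbers rest on the structures optimised at B3LYP-D3(BJ)/def2-SVP, on which the harmonic frequencies are computed at the same level; either member's reaction energy is a difference between the reactant and the product, each at its lowest located minimum: right-hand side less left-hand side; in the free energies the temperature is 298.15 K and each molecule is an ideal gas at 1 atm. In electronic energy the reaction energy of the acetoxy member is -27.5 kcal/mol and that of the propanoyl member -16.0 kcal/mol: a difference of 11.5 kcal/mol, and the acetoxy member lies lower. The acetoxy member has a reaction energy of -29.4 kcal/mol in free energy, the propanoyl member one of -17.7 kcal/mol; the difference comes to 11.7 kcal/mol, and the lower value belongs to the acetoxy member. Run the propanoyl member's reaction forwards and the acetoxy member's backwards, on paper: the energy of that exchange is the propanoyl member's reaction energy less the acetoxy member's. On going from electronic energy to free energy the reaction energy of the acetoxy member shifts by -1.9 kcal/mol, the one of the propanoyl member by -1.7 kcal/mol; that takes the difference from +11.5 kcal/mol to +11.7 kcal/mol: a change of 0.2 kcal/mol. The count for this class covers 368 pairs built from 264 reactions: a reaction energy shifts by 1.4 kcal/mol in the median, a difference by 0.4 kcal/mol (sizes only); eight in ten differences change by 0.7 kcal/mol at most; of 303 pairs with a lower member in electronic energy, that member is still the lower in free energy in 290, the other one in none, and the call is too close in 13; this pair is part of that count. In the case of one more pair from this class, no correction is applied: the difference in electronic energy is taken over in free energy, and eight times out of ten that misses by 0.7 kcal/mol or less; of the 303 ranked pairs the ranking survives in 290; the 0.4 kcal/mol of a difference compares with 1.4 kcal/mol for a reaction energy on its own: at least double; the accuracy of the harmonic treatment is not what these counts test. Carried over unchanged, this pair's difference would be off by 0.2 kcal/mol, within the 0.7 kcal/mol allowed; in electronic energy as in free energy, the lower reaction energy belongs to the acetoxy member.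

How often such an estimate holds was counted on some computed cases of the class; for further cases it may hold less often.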